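The alkene `C/[CH:1]=[CH:5]/Cl` has two reacting carbons, C1 and C5, joined by a double bond. C1 bears a methyl group and one hydrogen, C5 bears a chlorine atom and one hydrogen, and the methyl group and the chlorine atom are drawn trans across the double bond. The peracid `FC(F)(F)[C:2](=[O:6])[O:7][OH:10]` has a trifluoromethyl group on its carbonyl carbon C2. This carbon holds the carbonyl oxygen O6 by a double bond and the oxygen O7 by a single bond. O7 is bonded to a second oxygen, O10, and O10 bears the hydrogen H10. As drawn, the step is `C/[CH:1]=[CH:5]/Cl.FC(F)(F)[C:2](=[O:6])[O:7][OH:10]>>C[C@@H:1]1[C@@H:5](Cl)[O:10]1.FC(F)(F)[C:2]([OH:6])=[O:7]`. As drawn, from left to right, this step is an epoxidation of an alkene by a peracid (the Prilezhaev reaction).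

The oxygen O10 belongs to the peracid on the left side of the arrow and to the alkene fragment on the right. Its two bonds on the left are lost: O10-O7 breaks and O10-H10 breaks. Its two bonds on the right are new: C1-O10 forms and C5-O10 forms. The alkene carbons keep their link, and C1-C5 drops to a single bond. The hydrogen H10 finds a new partner within the peracid fragment, where H10-O6 forms. At C2 the two remaining oxygens exchange roles: C2-O6 drops to a single bond, and O7-C2 rises to a double bond.

One product, `C[C@H:1]1[O:10][C@@H:5]1Cl`, is an epoxide with a new three-membered ring of C1, C5 and O10; C1 now bears the methyl group and C5 the chlorine atom, each beside the ring oxygen. The other, `[O:7]=[C:2]([OH:6])C(F)(F)F`, is trifluoroacetic acid, with the former H10 on O6 and O7 as its carbonyl oxygen.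

B3LYP-D3(BJ)/def2-SVP for energies, geometries and harmonic frequencies alike, ideal gases at 298.15 K and 1 atm each; in this class two molecules meet at the saddle point, and barriers count from the separated molecules. The Gibbs free energy of activation is the electronic barrier plus the changes in zero-point energy and thermal enthalpy, plus the entropy term, which is minus the temperature times the change in entropy. In electronic energy 8.0 kcal/mol, in free energy 19.2 kcal/mol: this reaction's correction comes to +11.2 kcal/mol. By itself the entropy term is +11.2 kcal/mol: two molecules that moved freely are one unit at the saddle point, and that motion is now vibration. In the 177 reactions counted for this class the median correction is +10.8 kcal/mol, four in five from +10.2 kcal/mol to +11.8 kcal/mol; here it lies inside that range. What to try on a further reaction of the class: add 10.8 kcal/mol, allow a margin of 1.0 kcal/mol; at least four cases in five stayed inside that. Here: 8.0 kcal/mol plus 10.8 kcal/mol makes 18.8 kcal/mol, against 19.2 kcal/mol computed: 0.4 kcal/mol apart, inside the margin.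

How often such an estimate holds was counted on some computed cases of the class; for further cases it may hold less often.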